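`CCC[N+:3]([B-:4](Cl)(Cl)[CH2:9][CH:6]=[CH2:2])=[CH2:7]>>CCC[N:3]([B:4](Cl)Cl)[CH2:7][CH2:2][CH:6]=[CH2:9]`

`CC(C)(C)[N+:3]([B-:4](Cl)(Cl)[CH2:9][CH:6]=[CH2:2])=[CH2:7]>>CC(C)(C)[N:3]([B:4](Cl)Cl)[CH2:7][CH2:2][CH:6]=[CH2:9]`

The two reactions drawn here belong to one class: read from left to right, each is a transfer of the allyl group from boron to the imine carbon within the adduct of an allylborane with an imine, over a ring of six, giving an aminoborane.

The propyl member and the tert-butyl member share the whole reacting framework. In each reactant, boron B4 carries two chlorine atoms and the allyl group, which is attached through C9 and runs on through C6 to the terminal methylene carbon C2, with the double bond drawn between C6 and C2. B4 is also bonded to N3, and the two atoms bear a formal negative and a formal positive charge respectively. N3 is doubly bonded to C7, the methylene carbon of the imine. In both members C2-C7 forms and C9-B4 breaks. C2-C6 drops to a single bond, C6-C9 rises to a double bond, and N3-C7 drops to a single bond. The formal charges on B4 and N3 are absent from the drawn products. The one group that differs stands on N3: a propyl group in the propyl member and a tert-butyl group in the tert-butyl member. N3 is thus directly bonded to C7, which receives the new bond, and to B4, which gives up the old one. Each product is an aminoborane in which N3 carries its own group, B4 with its two chlorine atoms, and the four-carbon chain that runs from C7 through C2 and C6 to C9.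

Electronic energy and the gas phase apply to every barrier here; no lower barrier is named where the two lie within 1.0 kcal/mol; the zero of both barriers is the reactant at its lowest located minimum; one set of geometries, from B3LYP-D3(BJ)/def2-SVP, serves both levels.

At B3LYP-D3(BJ)/def2-SVP the barrier is 13.8 kcal/mol for the propyl member and 16.1 kcal/mol for the tert-butyl member, a gap of 2.3 kcal/mol with the propyl member as the lower.

At B3LYP-D3(BJ)/def2-TZVP, the propyl member has a barrier of 16.0 kcal/mol and the tert-butyl member one of 18.0 kcal/mol: the propyl member has the lower barrier, by 2.0 kcal/mol.

From B3LYP-D3(BJ)/def2-SVP to B3LYP-D3(BJ)/def2-TZVP the propyl member's barrier moves by +2.2 kcal/mol and the tert-butyl member's by +1.9 kcal/mol; with its sign, as the tert-butyl member's barrier less the propyl member's, the gap reads +2.3 kcal/mol and then +2.0 kcal/mol: a move of 0.3 kcal/mol.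

With 182 pairs of 134 reactions of this class counted, 1.4 kcal/mol is the median size of a barrier's move and 0.2 kcal/mol that of a gap's; eight of ten gaps move by 0.5 kcal/mol or less; where the gap is called at B3LYP-D3(BJ)/def2-SVP, in 117 pairs, the order holds at B3LYP-D3(BJ)/def2-TZVP in 109, turns in none and is too close to call in 8; this pair is among those counted.

Turning to a further pair of the class, carry the gap over from B3LYP-D3(BJ)/def2-SVP to B3LYP-D3(BJ)/def2-TZVP unchanged and allow 0.5 kcal/mol, which covers eight cases of ten; against a gap's 0.2 kcal/mol, a barrier's own median move is 1.4 kcal/mol: twice as much or more; how true either level is lies outside these numbers.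

For this pair the gap's move is 0.3 kcal/mol: within the 0.5 kcal/mol that covers eight cases of ten; the propyl member has the lower barrier at B3LYP-D3(BJ)/def2-SVP and at B3LYP-D3(BJ)/def2-TZVP alike: the order holds.

How often such an estimate holds was counted on some computed cases of the class; for further cases it may hold less often.

The members are compared by their boat transition states, and the chair ones are left out.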